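`CCO[C:1]1=[CH:5][CH:2]=[CH:4][C@:3]1(C)[CH:7]=O`

C7-C4 has to form and C7-C3 has to break, and we write both on the board as `CCO[C:1]1=[CH:5][CH:2]=[CH:4][C@:3]1(C)[CH:7]=O>>CCO[C:1]1=[C:3](C)[C@@H:4]([CH:7]=O)[CH:2]=[CH:5]1`. As drawn, from left to right, this step is a [1,5]-sigmatropic shift of an acyl group around a cyclopentadiene ring. The ring has five carbon atoms. The aldehyde carbon C7 starts on C3, the ring carbon that carries the methyl group, and it ends on C4, the neighbouring ring carbon. The ethoxy group stays on C1. In the drawing, the ring bonds change too: C3-C1 rises to a double bond, C2-C5 rises to a double bond, C4-C2 drops to a single bond, and C5-C1 drops to a single bond.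

How high is the saddle point between these two structures? How does its height read in each kind of energy, and from which zero do we count it? Let us fix the convention: here the level is ωB97M-V/def2-TZVP//B3LYP-D3(BJ)/def2-SVP in the gas phase, energies are told in electronic energy and a barrier is measured from the reactant at its lowest located minimum, save where something else is named. On that footing, the step carries a barrier of 16.7 kcal/mol at ωB97M-V/def2-TZVP//B3LYP-D3(BJ)/def2-SVP in the gas phase, in electronic energy, above the reactant at its lowest located minimum.

We go through the kinds of energy one at a time. Zero-point energy is the vibrational energy that a molecule keeps even in its lowest vibrational state. With that term included, we reach a barrier of 15.9 kcal/mol at ωB97M-V/def2-TZVP//B3LYP-D3(BJ)/def2-SVP in the gas phase, in electronic energy with zero-point energy, above the reactant at its lowest located minimum. Going from electronic energy to electronic energy with zero-point energy at B3LYP-D3(BJ)/def2-SVP in the gas phase moves the barrier, counted from the reactant at its lowest located minimum, by 0.8 kcal/mol: the two values count as about the same. Next on the board comes the enthalpy, and there we write a barrier of 15.6 kcal/mol at ωB97M-V/def2-TZVP//B3LYP-D3(BJ)/def2-SVP in the gas phase, in enthalpy, above the reactant at its lowest located minimum. Going from electronic energy to enthalpy at B3LYP-D3(BJ)/def2-SVP in the gas phase lowers the barrier, counted from the reactant at its lowest located minimum, by 1.1 kcal/mol. Now we turn to free energy, and the harmonic treatment brings us to a barrier of 16.5 kcal/mol at ωB97M-V/def2-TZVP//B3LYP-D3(BJ)/def2-SVP in the gas phase, in free energy (harmonic, 1 atm), above the reactant at its lowest located minimum. Going from electronic energy to free energy (harmonic, 1 atm) at B3LYP-D3(BJ)/def2-SVP in the gas phase moves the barrier, counted from the reactant at its lowest located minimum, by 0.2 kcal/mol: the two values count as about the same. What about the low modes? Treating them after Grimme, we come to a barrier of 16.3 kcal/mol at ωB97M-V/def2-TZVP//B3LYP-D3(BJ)/def2-SVP in the gas phase, in free energy (low modes after Grimme, 1 atm), above the reactant at its lowest located minimum. Then there is the standard state, and the harmonic treatment now stands at a barrier of 16.5 kcal/mol at ωB97M-V/def2-TZVP//B3LYP-D3(BJ)/def2-SVP in the gas phase, in free energy (harmonic, 1 M), above the reactant at its lowest located minimum. With the low modes after Grimme, the same standard state brings us to a barrier of 16.3 kcal/mol at ωB97M-V/def2-TZVP//B3LYP-D3(BJ)/def2-SVP in the gas phase, in free energy (low modes after Grimme, 1 M), above the reactant at its lowest located minimum.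

From where do we count? One molecule goes in and one comes out. A second starting point stands beside the first, and there we write a barrier of 16.7 kcal/mol at ωB97M-V/def2-TZVP//B3LYP-D3(BJ)/def2-SVP in the gas phase, in electronic energy, above the minimum at the reactant end of the path.

Where does the step lead? The path ends with a reaction energy of 1.3 kcal/mol at B3LYP-D3(BJ)/def2-SVP in the gas phase, in electronic energy, between the minima at the two ends of the path. The step closes with a reaction energy of 1.5 kcal/mol at ωB97M-V/def2-TZVP//B3LYP-D3(BJ)/def2-SVP in the gas phase, in electronic energy, between the minima at the two ends of the path.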